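`O=[C:6]1[CH:8]=[C:2](C(F)(F)F)[C@@H:9]1c1ccncc1`

A trifluoromethyl group sits on C2 and a pyridine ring sits on C9, and these two carbons are bonded neighbours. The pyridine is attached through the carbon opposite its nitrogen. C9 also carries one hydrogen and is a stereocentre, drawn with a defined configuration. Its other neighbour in the ring is C6, the carbonyl carbon, which has just its oxygen outside the ring. C8 sits between C6 and C2 and carries one hydrogen. Put those pieces together and the starting material, `O=[C:6]1[CH:8]=[C:2](C(F)(F)F)[C@@H:9]1c1ccncc1`, is a ketone in a four-membered carbon ring, with one carbon-carbon double bond in that ring.

The reaction takes this ring apart at one place: C6-C9 breaks. C6 stays attached to C8 and keeps its oxygen. C6-C8 rises to a double bond, so C6 ends up with a double bond on each side, one to oxygen and one to C8. The ring double bond shifts along the carbon chain in the same step: C8-C2 drops to a single bond and C2-C9 rises to a double bond.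

Nothing is added or lost, so the product, `O=[C:6]=[CH:8]/[C:2](=[CH:9]/c1ccncc1)C(F)(F)F`, is an isomer of the starting material. It is an open chain with a ketene at one end. Reading along it, we pass the oxygen, C6, C8, C2 and C9, and arrive at the pyridine ring. The trifluoromethyl group stays on C2 and the pyridine stays on C9, now one on each end of the new double bond, and C9 keeps its hydrogen. The stereocentre is gone. In its place the drawing has a defined alkene geometry, with the pyridine and the trifluoromethyl group on the same side of the new double bond.

This reaction's class has a card, which rests on 45 reactions of our own computing; each is, as drawn, an electrocyclic ring opening of a cyclobutenone to a vinylketene, and has a path that joins its two ends; all of them are computed here along the path that forms the new stereogenic double bond in the (Z) form, start from a cyclobutenone with a group at position 4, and have an aryl or hetaryl group as their varied group. Energies are electronic energies at ωB97M-V/def2-TZVP//B3LYP-D3(BJ)/def2-SVP in the gas phase; a barrier counts from the minimum at the reactant end of the path. On the card the middle eight tenths of the barriers run from 21.7 kcal/mol to 32.7 kcal/mol, around a median of 26.0 kcal/mol. How far such an estimate carries, the members show: left out in turn and given the median of the others, they are missed by 3.2 kcal/mol on the mean; for 42% of them the estimate lies within two kcal/mol. Left out in its turn, this reaction is given 26.0 kcal/mol. The barrier from the calculation itself is 24.5 kcal/mol. Against the card's middle eight tenths this barrier lies inside the span. At 1.5 kcal/mol too high, the estimate's miss is smaller than the card's mean error of 3.2 kcal/mol. At the saddle point, C6-C9: between 2.09 Å and 2.17 Å in eight of ten of the card's reactions, 2.13 Å by the card's estimate, 2.10 Å in the calculation. The saddle point is central, judged by how far the bond changes have come.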